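`CCC(=O)CC[C:6](C)([CH3:1])[Se@@:5](C)=[O:7]>>CCC(=O)CC[C:6](C)=[CH2:1].C[Se:5][OH:7]`

`COCCC[C:6](C)([CH3:1])[Se@:5](C)=[O:7]>>COCCC[C:6](C)=[CH2:1].C[Se:5][OH:7]`

The pair shown is made of two reactions of a single class: each time, from left to right as drawn, a selenoxide syn elimination.

One group is changed between the two reactions: the propanoyl member has a propanoyl group at the end of its chain, and the methoxymethyl member has a methoxymethyl group there. Each left-hand side is a single molecule, a selenoxide. Its C6 carries a methyl group, the C1 methyl group with H1 on it, the chain and Se5, and Se5 carries O7 and a methyl group of its own. Each right-hand side is two molecules: an alkene with its double bond between C1 and C6, and a small selenium compound in which Se5 carries a methyl group and O7, with the former H1 on O7. In both members the right-hand side has the new H1-O7 bond, C1-C6 rises to a double bond, and Se5-O7 drops to a single bond. H1-C1 and C6-Se5 are gone. The changed group stands on no atom whose bonds change, and next to none: on the left-hand side, two methylene carbons lie between it and C6. On the right-hand side the group stands in the alkene, with those two methylene carbons between it and C6, and the selenium compound is one and the same for both members.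

A difference of 1.0 kcal/mol or less is too close to call; above that, the lower reaction energy is the more negative or less positive one; only the level changes; the reaction energies stay electronic and in the gas phase; either member's reaction energy is a difference between the separate, relaxed molecules of the two sides: right-hand side less left-hand side; the structures of reactants and products were optimised once, at B3LYP-D3(BJ)/def2-SVP, and both levels use them.

At B3LYP-D3(BJ)/def2-SVP, 7.5 kcal/mol is computed as the reaction energy of the propanoyl member, 5.8 kcal/mol as that of the methoxymethyl member; the difference comes to 1.7 kcal/mol, and the lower value belongs to the methoxymethyl member.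

At ωB97M-V/def2-TZVP the propanoyl member shows a reaction energy of 5.6 kcal/mol, the methoxymethyl member one of 2.9 kcal/mol: the methoxymethyl member is lower in reaction energy by 2.7 kcal/mol.

The methoxymethyl member's reaction energy less the propanoyl member's equals the energy of an exchange on paper, in which the methoxymethyl member's reaction runs forwards and the propanoyl member's backwards.

The propanoyl member's reaction energy shifts by -1.9 kcal/mol between B3LYP-D3(BJ)/def2-SVP and ωB97M-V/def2-TZVP; the methoxymethyl member's shifts by -2.9 kcal/mol; the difference reads -1.7 kcal/mol at B3LYP-D3(BJ)/def2-SVP and -2.7 kcal/mol at ωB97M-V/def2-TZVP and so changes by 1.0 kcal/mol.

Within the class (75 counted pairs from 78 reactions), this change of level shifts a reaction energy by 0.6 kcal/mol and the difference within a pair by 0.7 kcal/mol, median sizes; in eight pairs out of ten the difference changes by at most 1.4 kcal/mol; a lower member is named at B3LYP-D3(BJ)/def2-SVP in 54 pairs; at ωB97M-V/def2-TZVP that member stays lower in 41, gives way in none, and the call is too close in 13; this pair is one of the pairs counted for the class.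

For one more pair from the class, the difference at B3LYP-D3(BJ)/def2-SVP is kept as the estimate at ωB97M-V/def2-TZVP, with 1.4 kcal/mol either way covering eight cases out of ten; the lower member stays the lower in 41 of 54 pairs that can be ranked; here the difference is no steadier than a single reaction energy, whose median shift is 0.6 kcal/mol against 0.7 kcal/mol; the accuracy of either level is not what these counts test.

In this pair the difference changes by 1.0 kcal/mol, within the rule's 1.4 kcal/mol; the ranking is the same both times: the methoxymethyl member lies lower at B3LYP-D3(BJ)/def2-SVP and at ωB97M-V/def2-TZVP.

How often such an estimate holds was counted on some computed cases of the class; for further cases it may hold less often.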